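Question: what happens, bond by bond, along the path of the step `c1cc([C:6]2([C:3](=[O:8])[N-:4][Cl:7])CCC2)co1>>c1cc([C:6]2([N:4]=[C:3]=[O:8])CCC2)co1.[Cl-:7]`, and where does its transition state lie?

C6-N4 forms, C6-C3 breaks and N4-Cl7 breaks. Counting the drawn bonds, one forms and two break. C3-N4 rises to a double bond in the same step. The step drawn here, read from left to right, is a Hofmann rearrangement of an N-haloamide anion to an isocyanate and a halide ion.

The reactant `[O:8]=[C:3]([N-:4][Cl:7])[C:6]1(c2ccoc2)CCC1` holds a four-membered carbon ring and a five-membered ring with one oxygen atom. C6 belongs to the first ring and carries the second as a substituent. C6 also carries C3, the carbonyl carbon, which is bonded to O8 and to N4. N4 bears the formal negative charge and holds Cl7. In the isocyanate `[O:8]=[C:3]=[N:4][C:6]1(c2ccoc2)CCC1`, N4 stands on C6 and is doubly bonded to C3, and C3 is doubly bonded to O8. Both rings are drawn alike on the two sides of the arrow, and C6 changes its partner from C3 to N4. Cl7 leaves as the chloride ion `[Cl-:7]`. The reactant is one anion and the isocyanate is neutral, so the negative charge ends on Cl7.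

Open are the place of the transition state, the height of the barrier and the order of the bond changes. Now to the calculation: here the level is B3LYP-D3(BJ)/ma-def2-SVP (with p functions on hydrogen) in a conductor-like polarizable continuum model of water, energies are told in electronic energy and a barrier is measured from the minimum at the reactant end of the path, save where something else is named; the geometries were optimised in that medium too. By bond order is meant the Wiberg bond order in the IAO basis.

N4 is the atom to look at: it holds Cl7 in the reactant and C6 in the isocyanate. Once 26% of the stretch of the path in which the bonds change lies behind, the electronic energy at B3LYP-D3(BJ)/ma-def2-SVP (with p functions on hydrogen) in a conductor-like polarizable continuum model of water has come to 11.7 kcal/mol above the minimum at the reactant end of the path; C6-N4 measures 2.22 Å (bond order 0.15), C6-C3 measures 1.70 Å (0.64), N4-Cl7 measures 2.31 Å (0.46).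

Where does the transition state lie? The transition state lies at 31% of the stretch of the path in which the bonds change, and judged by how far the bond changes have come, the transition state is early.

How high is the barrier at that saddle point? The calculation gives a 12.2 kcal/mol barrier at B3LYP-D3(BJ)/ma-def2-SVP (with p functions on hydrogen) in a conductor-like polarizable continuum model of water, in electronic energy, above the minimum at the reactant end of the path. Beside it stands a 20.6 kcal/mol barrier at ωB97M-V/def2-TZVP//B3LYP-D3(BJ)/ma-def2-SVP (with p functions on hydrogen) in a conductor-like polarizable continuum model of water, in electronic energy, above the minimum at the reactant end of the path.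

Do N4-Cl7 and C6-N4 change together or one after the other? Along the path C6-N4 lags behind N4-Cl7. Along the path the bonds change in one stage.

Where does each of the three drawn bonds reach the middle of its change? N4-Cl7 reaches half of its change at 26% of the stretch of the path in which the bonds change, C6-C3 reaches half of its change at 37% of that stretch, and C6-N4 reaches half of its change at 58% of that stretch.

Then C6 is the atom to look at: it holds C3 in the reactant and N4 in the isocyanate. Once 75% of the stretch of the path in which the bonds change lies behind, the electronic energy at B3LYP-D3(BJ)/ma-def2-SVP (with p functions on hydrogen) in a conductor-like polarizable continuum model of water has come to 18.9 kcal/mol below the minimum at the reactant end of the path; C6-N4 measures 1.68 Å (bond order 0.71), C6-C3 measures 2.10 Å (0.10), N4-Cl7 measures 2.94 Å (0.01). From the point at 75% of that stretch the energy has 28.2 kcal/mol yet to fall to the minimum at the product end of the path. For the whole step, the calculation finds a reaction energy of -47.1 kcal/mol at B3LYP-D3(BJ)/ma-def2-SVP (with p functions on hydrogen) in a conductor-like polarizable continuum model of water, in electronic energy, between the minima at the two ends of the path. This step's reaction energy is better taken from ωB97M-V/def2-TZVP, which on the same geometries gives -40.0 kcal/mol.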